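Notes to self on one step: `c1nn2c(NCc3sc(nc3C)C)c[c:6](nc2c1)[Cl:1].c1cc[c:5](cc1)[O-:2]>>[O:2]([c:6]1cc(NCc2sc(nc2C)C)n2nccc2n1)[c:5]1ccccc1.[Cl-:1]`.

The forecaster thought that the phenoxide oxygen O2 would attack the chlorine-bearing carbon C6 and that chloride would leave. It reasoned that a ring nitrogen next to C6 would activate that carbon, since negative charge could spread onto that nitrogen. Two things were expected to work against the step. The amino group on the ring should push electron density into the ring and make C6 less electrophilic. Phenoxide should be a soft, delocalized anion, since its charge would have to be pulled out of its ring onto oxygen before attack. The forecaster expected the bare anion to bind strongly to the amino hydrogen. It reasoned that this binding would be partly given up at the saddle point, and that this loss would add to the barrier. Chloride should leave readily, and the forecaster expected no addition intermediate and a single transition state. The forecaster concluded that the barrier would be set by forming C6-O2 with C6-Cl1 stretched only moderately. It expected C6-O2 to be clearly longer than a finished bond, and it expected C6-Cl1 to be stretched from its length in the reactant.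

The change drawn is an attack of an anion at an aromatic carbon that carries a halogen.

The energies and structures were taken from a neural network potential, OrbMol v2.

For these notes, barriers count from the two partners' complex, in gas-phase free energy (low modes treated after Grimme, 1 atm and 298 K).

Across the whole step the computation returns a reaction energy of -28.6 kcal/mol from start to end of the path, the products staying together as one complex.

To get there, the reactants face a 14.6 kcal/mol barrier. Just one starting conformer and arrangement of the partners was followed.

The blind forecast of 19.0 kcal/mol for the barrier ended up 4.4 kcal/mol too high.

Now the bonds, where Wiberg bond orders and charges are from GFN2-xTB.

On charge, the substrate has taken up electron density at the transition state, and the phenoxide has given up electron density at the saddle point.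

The saddle point carries C6-O2 with a bond order of 0.48 at the transition state, beside C5-O2 with a bond order of 1.17.

The product has a C6-O2 separation of 1.36 Å at the path's product end, and the saddle point has C6-O2 at 1.79 Å in the transition state.

The forecast of 1.88 Å for C6-O2 came out 0.09 Å too long.

Over on the leaving side, the saddle point carries C6-Cl1 with a bond order of 0.88.

The reactant has C6-Cl1 at 1.76 Å at the start of the path, and the saddle point has C6-Cl1 of length 1.80 Å in the transition state.

The guess of 2.12 Å for C6-Cl1 was 0.32 Å too long. The potential imitates ωB97M-V with def2-TZVPD. A shift fitted to DFT on steps of this kind lowered the energy of the saddle point by three tenths of a kcal/mol.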